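The diazo compound `C[C:3](C)=[N+:5]=[N-:2]` carries two methyl groups on its carbon C3 and ends in the terminal nitrogen N2, with N5 between them. The alkenes `[CH2:1]=[C:6](C)C1CCC1` and `[CH2:1]=[C:6](C)CC(=O)OC` each have an unsubstituted methylene end, C1, and a carbon C6 that bears a methyl group and one other group: a cyclobutyl ring in one alkene, a (methoxycarbonyl)methyl group in the other. The two reactions are drawn as `C[C:3](C)=[N+:5]=[N-:2].C[C:6](C1CCC1)=[CH2:1]>>C[C:3]1(C)[N:5]=[N:2][C@@:6](C)(C2CCC2)[CH2:1]1` and `C[C:3](C)=[N+:5]=[N-:2].COC(=O)C[C:6](C)=[CH2:1]>>COC(=O)C[C@@:6]1(C)[N:2]=[N:5][C:3](C)(C)[CH2:1]1`: C3-C1 and N2-C6 form, and a ring closes. The group that varies therefore stands on C6, an atom that gains a bond. In the cyclobutyl member a ring carbon is bonded to C6, and in the (methoxycarbonyl)methyl member a methylene carbon stands between C6 and the ester group.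

One would expect the diazo compound to act as an electron-rich dipole, and its barrier should drop as the alkene becomes a better acceptor. The forecaster reasoned that the ester-bearing carbon would withdraw electron density from C6 and make C6 more electrophilic toward N2. The cyclobutyl group should push the alkene the other way as a plain alkyl donor. The forecaster also pictured the ester carbonyl offering a weak attractive contact to the internal nitrogen N5. Each effect should be small because the distinguishing groups stand one carbon from the reacting centre. The forecaster concluded that the ester-bearing alkene would have the lower barrier, and it guessed the size of the gap.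

Here the level is ωB97M-V/def2-TZVP//B3LYP-D3(BJ)/def2-SVP in the gas phase, energies are told in electronic energy and a barrier is measured from the separated molecules, save where something else is named. The blind forecast that the (methoxycarbonyl)methyl member would have the lower barrier holds: the barrier in electronic energy above the separated molecules at ωB97M-V/def2-TZVP//B3LYP-D3(BJ)/def2-SVP in the gas phase for the cyclobutyl member, 12.7 kcal/mol, is higher than that for the (methoxycarbonyl)methyl member, 11.6 kcal/mol. On the size of the gap, the blind forecast of 1.2 kcal/mol for the gap by which the (methoxycarbonyl)methyl member would lie below the other, both barriers taken in electronic energy above the separated molecules at ωB97M-V/def2-TZVP//B3LYP-D3(BJ)/def2-SVP in the gas phase, came out 0.1 kcal/mol too large, which counts as a hit. Set side by side in the calculation, the barrier in electronic energy above the separated molecules at ωB97M-V/def2-TZVP//B3LYP-D3(BJ)/def2-SVP in the gas phase of the cyclobutyl member lies 1.1 kcal/mol above that of the (methoxycarbonyl)methyl member.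

The next bonds to ask about are N2-C6, at the carbon that bears the varied group, and then C3-C1 at the methylene end. By bond order is meant the Wiberg bond order in the IAO basis, at B3LYP-D3(BJ)/def2-SVP. The two members are about the same in the mean share of their change in bond order that the two forming bonds have made, the share of its change in bond order that C3-C1 has made, the share of its change in bond order that N2-C6 has made and the synchronicity, all at the transition state. Along the path, the transition state is early in both members.

The products are `CC1(C)C[C@](C)(C2CCC2)N=N1` and `COC(=O)C[C@]1(C)CC(C)(C)N=N1`. For the step as a whole, the reaction energy in electronic energy between the separate, relaxed molecules of the two sides at ωB97M-V/def2-TZVP//B3LYP-D3(BJ)/def2-SVP in the gas phase for the (methoxycarbonyl)methyl member, -45.1 kcal/mol, and that for the cyclobutyl member, -45.0 kcal/mol, are about the same. Returning to the barriers, the barrier in electronic energy above the separated molecules at B3LYP-D3(BJ)/def2-SVP in the gas phase for the cyclobutyl member, 9.4 kcal/mol, is higher than that for the (methoxycarbonyl)methyl member, 7.3 kcal/mol.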